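In `FC(F)(F)[C:8]#[N+:7][O-:9].C1COC([C:6]#[N:3])O1>>FC(F)(F)[c:8]1[n:7][o:9][c:6](C2OCCO2)[n:3]1`, the bonds that have to be made are C8-N3 and O9-C6. As drawn, from left to right, this step is a 1,3-dipolar cycloaddition of a nitrile oxide to a cyano group. The nitrile oxide `[O-:9][N+:7]#[C:8]C(F)(F)F` offers a chain of three atoms: C8 is triple-bonded to N7, which carries a formal positive charge, and N7 is singly bonded to O9, which carries a formal negative charge. C8 and O9 are the two ends of this chain, and C8 bears a trifluoromethyl group. The partner `[N:3]#[C:6]C1OCCO1` offers its cyano group, in which C6 is triple-bonded to the terminal atom N3. C6 is attached to the ring carbon of a dioxolane that stands between the two ring oxygen atoms and bears one hydrogen. Neither C8-N7 nor N3-C6 remains a triple bond in the product: each becomes a bond of a new five-membered ring, which runs O9, N7, C8, N3, C6. In this ring, N7 and O9 carry no formal charge, C8 bears the trifluoromethyl group and C6 bears the dioxolane ring. One level throughout, B3LYP-D3(BJ)/def2-SVP, gas phase, geometries and harmonic frequencies included; in this class two molecules meet at the saddle point; each barrier is taken from the separated molecules. No vibration is ever at rest; what all of them keep at absolute zero is the zero-point energy, and its change enters the barrier. +0.4 kcal/mol: that is the correction of this step, whose barrier is 9.9 kcal/mol in electronic energy and 10.3 kcal/mol with zero-point energy. Over 67 counted steps of the class: a median correction of +0.7 kcal/mol, +0.4 kcal/mol to +1.2 kcal/mol for four in five; this step's correction lies at the lower end of that range. Add 0.7 kcal/mol to a further step's electronic barrier to estimate its barrier with zero-point energy; of the class's counted steps at least four in five lay within the margin, 0.5 kcal/mol. On this step the rule predicts 10.6 kcal/mol, the calculation finds 10.3 kcal/mol, 0.3 kcal/mol away, inside the margin.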